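`COC(=O)[C:5]1=[C:10](Br)[N:6](C)[C:8](=[O:1])[C:4]1=[O:9]>>COC(=O)[C:5](/[C:10](Br)=[N:6]/C)=[C:4]=[O:9].[C-:8]#[O+:1]`

`COC(=O)[C:5]1=[C:10](Cl)[N:6](C)[C:8](=[O:1])[C:4]1=[O:9]>>COC(=O)[C:5](/[C:10](Cl)=[N:6]/C)=[C:4]=[O:9].[C-:8]#[O+:1]`

Taken from left to right as drawn, the one reaction is a loss of carbon monoxide from a pyrrole-2,3-dione to an imidoylketene and so is the other.

The bromo member carries a bromine atom on C10 where the chloro member carries a chlorine atom, and that is the single change between the two structures. The left-hand side of each reaction holds one molecule, a five-membered ring of four carbons and one nitrogen, with two neighbouring ring carbonyl groups. The right-hand side holds two molecules, the open-chain imidoylketene and carbon monoxide. Two ring bonds are gone, N6-C8 and C8-C4, and the ring is open; C8 and O1 make up the carbon monoxide, where C8-O1 is a triple bond in place of the double bond on the left. No bond on the right joins two atoms that are unbonded on the left. N6-C10 rises to a double bond, which gives the imine unit. C4-C5 rises to a double bond, and C4 stands between two double bonds, to C5 and to O9, in the ketene unit. C5-C10 drops to a single bond. On both sides the halogen stands on C10, an atom whose own bonds change. C10 is next to N6, one end of the broken N6-C8 bond, and next to C5, which is bonded to C4.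

What is compared throughout is the electronic reaction energy in the gas phase; reaction energies are ranked with their signs, the more negative being the lower, and not ranked at 1.0 kcal/mol or less apart; the same structures, those optimised at B3LYP-D3(BJ)/def2-SVP, are used at both levels; for both members the reaction energy is taken between the separate, relaxed molecules of the two sides, right-hand side less left-hand side.

The bromo member's reaction energy at B3LYP-D3(BJ)/def2-SVP amounts to 30.8 kcal/mol, the chloro member's to 32.0 kcal/mol; the difference comes to 1.2 kcal/mol, and the lower value belongs to the bromo member.

Taken at B3LYP-D3(BJ)/def2-TZVP, the reaction energy is 22.2 kcal/mol in the bromo member's case and 24.1 kcal/mol in the chloro member's; the two differ by 1.9 kcal/mol, with the bromo member the lower.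

Subtracting the bromo member's reaction energy from the chloro member's gives the energy of a formal exchange: the chloro member's reaction forwards, the bromo member's backwards.

The shifts from B3LYP-D3(BJ)/def2-SVP to B3LYP-D3(BJ)/def2-TZVP are -8.6 kcal/mol (the bromo member) and -7.9 kcal/mol (the chloro member): the difference goes from +1.2 kcal/mol to +1.9 kcal/mol, a change of 0.7 kcal/mol.

The count for this class covers 202 pairs built from 139 reactions: signs aside, the median is 9.1 kcal/mol for a reaction energy's shift and 0.3 kcal/mol for a difference's change, and 0.5 kcal/mol bounds the change in eight pairs out of ten; of 150 pairs with a lower member at B3LYP-D3(BJ)/def2-SVP, that member is still the lower at B3LYP-D3(BJ)/def2-TZVP in 143, the other one in none, and the call is too close in 7; this pair was itself counted.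

If a further pair from the class is to be judged, no correction is applied: the difference at B3LYP-D3(BJ)/def2-SVP is taken over at B3LYP-D3(BJ)/def2-TZVP, and eight times out of ten that misses by 0.5 kcal/mol or less; the ranking is kept in 143 of 150 ranked pairs; single reaction energies are shifted at least twice as much, 9.1 kcal/mol against 0.3 kcal/mol in the median; whether either level is right in itself, these counts do not say.

In this pair the difference changes by 0.7 kcal/mol, outside the rule's 0.5 kcal/mol; the ranking is the same both times: the bromo member lies lower at B3LYP-D3(BJ)/def2-SVP and at B3LYP-D3(BJ)/def2-TZVP.

How often such an estimate holds was counted on some computed cases of the class; for further cases it may hold less often.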